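The aryl group of `N#Cc1cccc([C@H:1]2[CH:2]=[CH:7][CH2:3]2)c1` sits on C1, a saturated ring carbon that also carries one hydrogen, and the cyano group stands meta to this point of attachment on the benzene ring. C1 has two ring neighbours: C2, which is joined by a double bond to C7, and C3, a methylene carbon that closes the ring through C7. The carbocycle as drawn has four members and one double bond. The bond between the two saturated ring carbons, C1 and C3, lies opposite the double bond in this drawing, and the aryl group stands directly on one of its ends. The product is `N#Cc1cccc(/[CH:1]=[CH:2]\[CH:7]=[CH2:3])c1`, an open chain of four carbons with the aryl group at one end and a methylene end at the other. Setting the two drawings side by side gives the bond changes. C1-C3 breaks, and that opens the ring. C1-C2 rises to a double bond, C7-C3 rises to a double bond, and C2-C7 drops to a single bond. One bond thus breaks, none forms, and three others change order, so the product is an isomer of the reactant. C1 keeps its aryl group and its hydrogen, C2 and C7 keep one hydrogen each, and C3 keeps two hydrogens as the methylene end. The stereocentre at C1 is gone in the product, where the aryl group and C7 stand cis across the double bond between C1 and C2. How high does the saddle point between these two structures stand? Each number in a solvent rests on single points at the gas-phase geometries, in electronic energy at B3LYP-D3(BJ)/def2-SVP, and is set against the gas phase; the barrier is counted from the minimum at the reactant end of the path; up to 0.5 kcal/mol counts as about the same. For this ring opening the calculation finds a barrier of 35.3 kcal/mol in the gas phase. With the conductor-like model, acetonitrile lowers the barrier by 0.3 kcal/mol; toluene lowers it by 0.2 kcal/mol: both count as about the same as in the gas phase. With SMD, acetonitrile raises the barrier by 0.3 kcal/mol; toluene raises it by 0.5 kcal/mol: both count as about the same as in the gas phase. The two continuum models part most for toluene: SMD gives a barrier 0.7 kcal/mol higher than the conductor-like model. Charges are IAO charges. The labelled atoms are C1, C2, C7 and C3, the ring carbons of the reactant as drawn: C1-C3 breaks, C1-C2 rises to a double bond, C7-C3 rises to a double bond, and C2-C7 drops to a single bond. Signs aside, the labelled atoms bear about as much charge at the transition state as at the reactant end of the path. Take 100 steps computed alike whose labelled atoms bear about as much charge, signs aside, at the transition state: acetonitrile in the conductor-like model lowers the barrier in 51 of them, leaves it about the same in 33 and raises it in 16; this step is among the 33 with about the same barrier; in SMD acetonitrile leaves this step's barrier about the same.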